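Exam question: follow the reaction `C/[N+:3]([CH2-:7])=[CH:2]\[C:1](C)=O.C/[CH:8]=[CH:4]/CO>>C[N:3]1[CH2:7][C@@H:8](C)[C@H:4](CO)[C@@H:2]1[C:1](C)=O` along its path, from the two separate structures to the ring, and state where the transition state lies and how high the barrier is.

The step drawn here, read from left to right, is a 1,3-dipolar cycloaddition of an azomethine ylide to an alkene.

At the reactant end the atoms sit in two molecules. The azomethine ylide `C/[N+:3]([CH2-:7])=[CH:2]\[C:1](C)=O` has a chain of three atoms, C7, N3 and C2. N3 carries a positive formal charge and a methyl group, and a double bond joins it to C2. C7 is a methylene end with a negative formal charge. C2 bears the acetyl group through C1. The alkene `C/[CH:8]=[CH:4]/CO` has a double bond between C4 and C8, with a methyl group on C8 and a hydroxymethyl group on C4.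

The drawing asks for two new bonds, and both join one molecule to the other: C2-C4 forms and C7-C8 forms. C4-C8 drops to a single bond. The product `C[C:1](=O)[C@H:2]1[C@@H:4](CO)[C@H:8](C)[CH2:7][N:3]1C` holds a five-membered ring with one nitrogen atom. In that ring N3 is bonded to C2 and C7, and a single bond now joins N3 to C2. The acetyl group stays on C2, the methyl group on C8 and the hydroxymethyl group on C4. The transition state on this path is exo, with methyl as the reference group on the alkene, and s-cis at the carbonyl group on C2.

Here the level is B3LYP-D3(BJ)/def2-SVP in the gas phase, energies are told in electronic energy and a barrier is measured from the complex of the two partners, save where something else is named. Bond orders are Wiberg bond orders in the IAO basis and charges are IAO charges.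

The atoms to look at are the pairs that the new bonds will join, C2 with C4 and C7 with C8. In the calculation, at 1% of the stretch of the path in which the bonds change, the electronic energy at B3LYP-D3(BJ)/def2-SVP in the gas phase is 4.5 kcal/mol above the complex of the two partners, with C2-C4 at 2.92 Å (bond order 0.04), C7-C8 at 2.75 Å (0.06).

Where does the transition state lie? The transition state lies at 37% of the stretch of the path in which the bonds change.

How far have the bond changes come there? Judged by how far the bond changes have come at the transition state, 30% on average (under 40% early, over 60% late), the transition state is early; the per cent of the stretch says where it lies on the way, which is another measure.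

How high is the barrier? The calculation gives a barrier of 10.7 kcal/mol in electronic energy above the complex of the two partners at B3LYP-D3(BJ)/def2-SVP in the gas phase, and beside it stands a barrier of 12.9 kcal/mol in electronic energy above the complex of the two partners at ωB97M-V/def2-TZVP//B3LYP-D3(BJ)/def2-SVP in the gas phase.

The path has a single stage.

Toward the close of the stretch, C2 with C4 and C7 with C8 are again the pairs to read, and the computed path has this: at 99% of the stretch of the path in which the bonds change, the electronic energy at B3LYP-D3(BJ)/def2-SVP in the gas phase is 29.1 kcal/mol below the complex of the two partners, with C2-C4 at 1.71 Å (bond order 0.87), C7-C8 at 1.56 Å (0.97).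

At 99% of that stretch the path is not yet at its end: the energy there lies 8.0 kcal/mol above the minimum at the product end of the path. Over the whole path the calculation finds a reaction energy that comes to -37.1 kcal/mol in electronic energy between the minima at the two ends of the path at B3LYP-D3(BJ)/def2-SVP in the gas phase. For steps of this kind the more reliable ωB97M-V/def2-TZVP puts the reaction energy about 9 kcal/mol lower than B3LYP-D3(BJ)/def2-SVP does, which would make it about -46 kcal/mol for this step.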